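What barrier and what transition state does the reaction `Br/[CH:8]=[CH:3]/[CH:7]=[CH2:1].O=C1C[C:6](=[CH2:9])C(=O)O1>>O=C1C[C@:6]2(C(=O)O1)[CH2:1][CH:7]=[CH:3][C@@H:8](Br)[CH2:9]2` have?

The forecaster thought that the anhydride carbonyl on C6 would activate the exocyclic methylene, and it reasoned that electrons should flow from the four-carbon unit into that methylene. As drawn, from left to right, this step is a Diels-Alder reaction. Of the two molecules, partner A is `[CH2:1]=[CH:7]/[CH:3]=[CH:8]/Br`, which bears C1, C3, C7 and C8, and partner B is `[CH2:9]=[C:6]1CC(=O)OC1=O`, which bears C6 and C9. Two bonds form, C1-C6 and C8-C9, and they close a six-membered ring of C1, C7, C3, C8, C9 and C6. C6 stays in the anhydride ring as well, so it becomes a spiro centre. C7-C3 rises to a double bond, while C1-C7, C3-C8 and C6-C9 each drop to a single bond.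

The forecaster argued that the two ends should be unequal. The forecaster reasoned that an approach to the substituted C6 should be costly, and it thought that the terminal methylene C9 would carry the larger lobe of the accepting orbital. The forecaster expected bromine on C8 to leave the larger lobe of the diene at C1. To the forecaster, the pairing of C1 with C6 and of C8 with C9 would suit neither preference perfectly. The forecaster concluded that C8-C9 should run ahead because C9 would be open to approach, and that C1-C6 should trail as C1 would be nearing a carbon that is to become quaternary. The saddle point was expected to show C8-C9 as the shorter contact and C1-C6 as the longer one. The forecaster judged that the anhydride should be a good activator, but it reasoned that the double substitution at C6 and the mismatched pairing would raise the cost, and it expected bromine to add little help. The forecaster inferred from its bond lengths that the transition state would be central, midway between reactants and product.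

The calculation locates a saddle point with a single imaginary frequency of 464i cm-1, and the path has a single stage. Start with the bond to the quaternary carbon: the optimised structure has a C1-C6 distance of 2.42 Å at the transition state. The forecast of 2.35 Å for C1-C6 was 0.07 Å too short, which counts as a hit. At the methylene end, the same structure has a C8-C9 distance of 2.12 Å. The forecast of 2.15 Å for C8-C9 was 0.03 Å too long, which counts as a hit. The finished ring has a C1-C6 distance of 1.57 Å at the product end of the path and a C8-C9 distance of 1.54 Å.

How far have the bonds come? By bond order is meant the Wiberg bond order in the IAO basis, by charge the IAO charge, at B3LYP-D3(BJ)/def2-SVP. The saddle point carries a C1-C6 bond order of 0.26 at the transition state and a C8-C9 bond order of 0.43. Along the four-carbon chain it carries a C7-C3 bond order of 1.37, a C1-C7 bond order of 1.55 and a C3-C8 bond order of 1.44. C1-C6 stands at 27% of its change in bond order, and C8-C9 stands at 43% of its change in bond order. On average the two forming bonds stand at 35% of their change in bond order, with a synchronicity of 0.78 at the transition state. The blind forecast that the transition state would be central does not hold: the saddle point is early.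

Now the energy. Barriers are counted from the separated molecules; unless something else is named they are given in electronic energy, in the gas phase, at ωB97M-V/def2-TZVP//B3LYP-D3(BJ)/def2-SVP. The step as a whole comes to a reaction energy of -48.0 kcal/mol in electronic energy between the separate, relaxed molecules of the two sides at ωB97M-V/def2-TZVP//B3LYP-D3(BJ)/def2-SVP in the gas phase. Reaching the saddle point has its price in shape: the electronic distortion energy of partner A at B3LYP-D3(BJ)/def2-SVP in the gas phase, 19.1 kcal/mol, is larger than that of partner B, 10.1 kcal/mol. Against this stands an electronic interaction energy of -18.5 kcal/mol between the two distorted partners at the transition state at B3LYP-D3(BJ)/def2-SVP in the gas phase. The 19.1 kcal/mol of electronic energy to distort partner A, the 10.1 kcal/mol of electronic energy to distort partner B and the electronic interaction energy of -18.5 kcal/mol between them add up to the barrier of 10.7 kcal/mol in electronic energy above the separated molecules at B3LYP-D3(BJ)/def2-SVP in the gas phase. Finally the calculation arrives at a barrier of 17.4 kcal/mol in electronic energy above the separated molecules at ωB97M-V/def2-TZVP//B3LYP-D3(BJ)/def2-SVP in the gas phase. The blind forecast of 21.0 kcal/mol for the barrier in electronic energy above the separated molecules at ωB97M-V/def2-TZVP//B3LYP-D3(BJ)/def2-SVP in the gas phase was 3.6 kcal/mol too high.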